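4-cyanophenyl member: `N#Cc1ccc(/[N:9]=[CH:8]/[O:2][c:5]2ccccc2)cc1>>N#Cc1ccc([N:9]([CH:8]=[O:2])[c:5]2ccccc2)cc1`

2-fluorophenyl member: `Fc1ccccc1/[N:9]=[CH:8]/[O:2][c:5]1ccccc1>>Fc1ccccc1[N:9]([CH:8]=[O:2])[c:5]1ccccc1`

Read from left to right, both reactions drawn here are of one class: each is a Chapman rearrangement.

The one change between the two structures is the aryl ring on N9: a 4-cyanophenyl ring in the 4-cyanophenyl member, a 2-fluorophenyl ring in the 2-fluorophenyl member. Each reactant is a phenyl formimidate. C8 carries one hydrogen, a double bond to N9 and a single bond to O2, and O2 carries an unsubstituted phenyl ring through its ring carbon C5. The changed group sits directly on N9, an atom that gains a bond in the reaction. In the 4-cyanophenyl member, the cyano group stands on the ring carbon opposite the one bonded to N9. In the 2-fluorophenyl member, the fluorine stands on the ring carbon next to the one bonded to N9. The bond changes are the same for both members. C5-O2 breaks and C5-N9 forms in the same step, which takes the phenyl ring from O2 to N9. O2-C8 rises to a double bond, and C8-N9 drops to a single bond. The products are formamides: C8 keeps its hydrogen and is now a carbonyl carbon with O2, and N9 carries three groups, namely C8, the phenyl ring and the aryl ring it started with. The cyano group and the fluorine are untouched.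

Gaps of 1.0 kcal/mol or less are left uncalled; each structure is the one optimised at B3LYP-D3(BJ)/def2-SVP, whatever the level of its energy; a barrier means, for both members, the height above the reactant at its lowest located minimum; the kind of energy and the medium stay the same throughout: electronic energy, in the gas phase.

The 4-cyanophenyl member's barrier stands at 50.1 kcal/mol and the 2-fluorophenyl member's at 47.7 kcal/mol at M06-2X/def2-TZVP; the gap is 2.4 kcal/mol, and the lower barrier is the 2-fluorophenyl member's.

The 4-cyanophenyl member comes to a barrier of 46.9 kcal/mol at ωB97M-V/def2-TZVP, the 2-fluorophenyl member to one of 44.5 kcal/mol: the two lie 2.4 kcal/mol apart, and the 2-fluorophenyl member has the lower barrier.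

Set against M06-2X/def2-TZVP, ωB97M-V/def2-TZVP moves the 4-cyanophenyl member's barrier by -3.2 kcal/mol and the 2-fluorophenyl member's by -3.2 kcal/mol; the gap, the 2-fluorophenyl member's barrier less the 4-cyanophenyl member's, stays at -2.4 kcal/mol: no move, to the tenth.

Over 178 counted pairs, made of 132 reactions of this class, the same change of level moves a barrier by 3.0 kcal/mol in the median and a pair's gap by 0.3 kcal/mol, sizes without sign; eight of ten gaps move by 0.5 kcal/mol or less; the order that is called at M06-2X/def2-TZVP, in 97 pairs, stands at ωB97M-V/def2-TZVP in 88, is turned round in none and is too close to call in 9; this pair is one of those counted.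

Where a further pair of the class comes in, the gap at ωB97M-V/def2-TZVP is estimated as the gap at M06-2X/def2-TZVP, plus or minus 0.5 kcal/mol in eight cases of ten; a single barrier is another matter: its median move, 3.0 kcal/mol, is at least twice the gap's, 0.3 kcal/mol; these numbers leave aside how near either level comes to the truth.

Worked on this pair: a move of 0.0 kcal/mol, within the 0.5 kcal/mol that eight of ten keep; the 2-fluorophenyl member has the lower barrier at M06-2X/def2-TZVP and at ωB97M-V/def2-TZVP alike: the order holds.

How often such an estimate holds was counted on some computed cases of the class; for further cases it may hold less often.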